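Which bonds have to go in `CCC[n:5]1[n:9][c:1](-c2ccccc2)[o:7][c:6]1=O>>CCC[N-:5][N+:9]#[C:1]c1ccccc1.O=[C:6]=[O:7]`? C1-O7 and N5-C6 break, and no bond forms between atoms that were apart. As drawn, from left to right, this step is a loss of carbon dioxide from a 1,3,4-oxadiazol-2(3H)-one to a nitrile imine.

Now read the left side with me. The five-membered ring runs N5, N9, C1, O7, C6 and back to N5. The propyl group stands on N5, the phenyl group stands on C1, and C6 carries a second oxygen outside the ring, as a carbonyl group. What leaves? C6, O7 and that carbonyl oxygen go off as carbon dioxide, and C6-O7 rises to a double bond. What stays? A chain of N5, N9 and C1, with the propyl group at one end and the phenyl group at the other. The right side draws C1-N9 as a triple bond, with a formal positive charge on N9 and a formal negative charge on N5.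

That leaves you with two open questions. How high is the saddle point on the way from the ring to these two fragments, and how far does that number differ from one level of theory to the next?

The saddle point and the minima on both sides were optimised at B3LYP-D3(BJ)/def2-SVP, in the gas phase, and every other level here is a single point on those geometries. What follows is electronic energy at B3LYP-D3(BJ)/def2-SVP in the gas phase wherever nothing else is named, with each barrier counted from the minimum at the reactant end of the path.

So, how high? Getting over the saddle point costs a barrier of 54.0 kcal/mol in electronic energy above the minimum at the reactant end of the path at B3LYP-D3(BJ)/def2-SVP in the gas phase. For the whole step, you get a reaction energy in electronic energy between the minima at the two ends of the path at B3LYP-D3(BJ)/def2-SVP in the gas phase that comes to 42.5 kcal/mol.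

Now keep the basis set and change the functional. The single point there gives a barrier of 54.5 kcal/mol in electronic energy above the minimum at the reactant end of the path at B3LYP/def2-SVP//B3LYP-D3(BJ)/def2-SVP in the gas phase. The whole step comes out with a reaction energy in electronic energy between the minima at the two ends of the path at B3LYP/def2-SVP//B3LYP-D3(BJ)/def2-SVP in the gas phase that comes to 42.4 kcal/mol. What is the shift? In electronic energy in the gas phase, the change from B3LYP-D3(BJ)/def2-SVP to B3LYP/def2-SVP//B3LYP-D3(BJ)/def2-SVP moves the barrier, counted from the minimum at the reactant end of the path, by 0.5 kcal/mol, which counts as about the same.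

And if you keep the functional and change the basis set? Here the calculation gives a barrier of 51.4 kcal/mol in electronic energy above the minimum at the reactant end of the path at B3LYP-D3(BJ)/def2-TZVP//B3LYP-D3(BJ)/def2-SVP in the gas phase. For the whole step, you now read a reaction energy in electronic energy between the minima at the two ends of the path at B3LYP-D3(BJ)/def2-TZVP//B3LYP-D3(BJ)/def2-SVP in the gas phase that comes to 37.7 kcal/mol. One last look at the shift: in electronic energy in the gas phase, the change from B3LYP-D3(BJ)/def2-SVP to B3LYP-D3(BJ)/def2-TZVP//B3LYP-D3(BJ)/def2-SVP lowers the barrier, counted from the minimum at the reactant end of the path, by 2.7 kcal/mol. Outside that comparison, ωB97M-V/def2-TZVP, which benchmarks usually find more accurate, gives this step a barrier of 60.1 kcal/mol on the same geometries. ωB97M-V/def2-TZVP also gives this step a reaction energy of +49.0 kcal/mol, though it may overshoot there.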